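What does the step `C1[C@]2(COc3cc(O)cc(c3C2=O)O)c2cc(OC)c(OC[CH:1]=[CH2:5])[c:2]c12>>C1Oc2cc(O)cc(c2C([C@@]21c1c(C2)[c:2]2[C@H:1](COc2c(OC)c1)[CH2:5])=O)O` do to its reacting atoms, and how high is its barrier?

C1-C2 forms and C5-C1 falls to a single bond; no bond breaks as drawn. The drawing shows an attack of an aryl radical on an allyl group that closes a five-membered ring. In the reactant, C2 is the radical carbon of the aromatic ring and carries no hydrogen. One ring neighbour of C2 bears the oxygen that carries the allyl group; the other is a fusion carbon of the four-membered ring. C1 is the inner alkene carbon, joined through a methylene group to that oxygen, and C5 is the terminal methylene carbon. In the product, C1 is bonded to C2 and C5 is the radical carbon.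

Two questions come next. How long is the new bond at the transition state, and how far has the double bond between C5 and C1 stretched there? The new bond shows C1-C2 at 2.32 Å at the transition state, beside a C1-C2 separation of 1.52 Å at the path's product end. For the alkene bond the calculation finds C5-C1 at 1.32 Å at the path's start, a C5-C1 distance of 1.34 Å at the saddle and a C5-C1 distance of 1.48 Å at the product end.

What does the step cost in energy? Both geometries and energies rest on a neural network potential named OrbMol v2. For the energies, numbers mean gas-phase free energy (low modes after Grimme, at 298 K and 1 atm), measured from the starting minimum. The ring closure has a 2.9 kcal/mol barrier. Where does the step finish? The calculation places it at a reaction energy of -33.6 kcal/mol from the first minimum to the last. The path was followed from a single initial conformer. The potential mimics ωB97M-V in def2-TZVPD.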